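`C[C:3]#[N+:4][CH2-:6].C[Si](C)(C)[C:5]#[CH:8]`

In this series the dipole partner stays the same throughout, and the variation sits on the alkyne. That partner is `C[C:3]#[N+:4][CH2-:6]`: C3 bears a methyl group, N4 stands between C3 and the methylene end C6, and the formal charges are drawn on N4 and C6. The alkyne is terminal. C8 carries a hydrogen atom in every member, and the group that varies stands on C5. For the trimethylsilyl member the reaction is drawn as `C[C:3]#[N+:4][CH2-:6].C[Si](C)(C)[C:5]#[CH:8]>>C[Si](C)(C)[C:5]1=[CH:8][C:3](C)=[N:4][CH2:6]1`. Two bonds form in each member: C3-C8 and C6-C5. The drawn product, `C[C:3]1=[N:4][CH2:6][C:5]([Si](C)(C)C)=[CH:8]1`, is a five-membered ring holding one nitrogen atom. C8-C5, a triple bond in the alkyne, is drawn as a double bond in that ring, and so is C3-N4, a triple bond in the dipole.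

As drawn, the members fall into two groups. In the trimethylsilyl member, `[CH:8]#[C:5][Si](C)(C)C`, silicon is bonded directly to C5 and carries three methyl groups. In the other three, a six-membered ring is bonded to C5 through a ring carbon. These three alkynes are `[CH:8]#[C:5]c1ccc([N+](=O)[O-])cc1`, `[CH:8]#[C:5]c1ccc(F)cc1` and `[CH:8]#[C:5]c1cccnc1`. The 4-nitrophenyl and 4-fluorophenyl rings bear the nitro group and the fluorine atom opposite the carbon attached to C5. The 3-pyridyl ring has its nitrogen inside the ring, two ring bonds from that carbon.

The forecaster reasoned that the dipole would act as the nucleophilic partner. It reasoned that an alkyne poorer in electrons should give a lower barrier. The forecaster expected that the nitro group would be the strongest acceptor of the set and that the 4-nitrophenyl member would have the lowest barrier. The 3-pyridyl ring was expected to be a milder acceptor and to come second. The 4-fluorophenyl ring was thought to be nearly neutral and should come above the 3-pyridyl case. The forecaster judged that the trimethylsilyl group would raise the empty orbital of the alkyne and would offer no conjugating system. It expected the three methyl groups beside the approaching dipole to add a further penalty and this member to have the highest barrier of the four.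

The calculation can now be set beside this reasoning. Throughout, unless something else is named, an energy here is an electronic energy at ωB97M-V/def2-TZVP on geometries from B3LYP-D3(BJ)/def2-SVP in the gas phase and a barrier is counted from the separated molecules. The blind forecast that the barriers would rise in the order the 4-nitrophenyl member, the 3-pyridyl member, the 4-fluorophenyl member and the trimethylsilyl member does not hold: in rising order of the barrier in electronic energy above the separated molecules at ωB97M-V/def2-TZVP//B3LYP-D3(BJ)/def2-SVP in the gas phase: the 4-nitrophenyl member, 5.8 kcal/mol, and the trimethylsilyl member, 6.2 kcal/mol, about the same; the 3-pyridyl member, 7.4 kcal/mol, and the 4-fluorophenyl member, 8.1 kcal/mol, about the same. The width of the series comes out as a range of 2.3 kcal/mol between the lowest and the highest value of the barrier in electronic energy above the separated molecules at ωB97M-V/def2-TZVP//B3LYP-D3(BJ)/def2-SVP in the gas phase in the series. Alongside it stands a range of 3.7 kcal/mol between the lowest and the highest value of the barrier in electronic energy above the separated molecules at B3LYP-D3(BJ)/def2-SVP in the gas phase in the series.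

What of the reaction energies? In rising order of the reaction energy in electronic energy between the separate, relaxed molecules of the two sides at ωB97M-V/def2-TZVP//B3LYP-D3(BJ)/def2-SVP in the gas phase: the 4-nitrophenyl member, -98.0 kcal/mol, and the 3-pyridyl member, -97.6 kcal/mol, and the 4-fluorophenyl member, -97.5 kcal/mol, about the same; the trimethylsilyl member, -90.2 kcal/mol.

The saddle points come next. Charges are IAO charges and bond orders are Wiberg bond orders in the IAO basis, at B3LYP-D3(BJ)/def2-SVP. The transition state is early in all four members. For the atom that bears the varied group, in rising order of the charge on C5 at the transition state: the trimethylsilyl member, -0.38 e; the 3-pyridyl member, -0.07 e, and the 4-fluorophenyl member, -0.07 e, and the 4-nitrophenyl member, -0.07 e, about the same. The optimised structures have C3-C8 at 2.32 Å at the transition state of the 4-nitrophenyl member and C3-C8 at 2.34 Å at the transition state of the 3-pyridyl member. Beside these stand C3-C8 at 2.35 Å at the transition state of the 4-fluorophenyl member and C3-C8 at 2.36 Å at the transition state of the trimethylsilyl member.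

Now the other new bond, C6-C5. In rising order of the length of C6-C5 at the transition state: the 4-fluorophenyl member, 2.64 Å; the 3-pyridyl member, 2.68 Å, and the trimethylsilyl member, 2.69 Å, about the same; the 4-nitrophenyl member, 2.79 Å. Does the barrier go along with that distance? Among the four members, in every pair that differs in both, the lower barrier in electronic energy above the separated molecules at ωB97M-V/def2-TZVP//B3LYP-D3(BJ)/def2-SVP in the gas phase goes with the longer C6-C5 distance at the transition state; in one further pair the barrier differs though that distance does not.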